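`C[C:7](=[O:6])/[CH:2]=[C:8](/C(F)F)[CH3:1]`

In the reactant, C7 carries a methyl group and the carbonyl oxygen O6, and C2 links it to C8, which bears a difluoromethyl group and the methyl carbon C1. The reaction as drawn is `C[C:7](=[O:6])/[CH:2]=[C:8](/C(F)F)[CH3:1]>>C/[C:7]([OH:6])=[CH:2]/[C:8](C(F)F)=[CH2:1]`.

As drawn, from left to right, this step is a [1,5] sigmatropic shift of hydrogen from a methyl group, cis to the carbonyl group, to the oxygen of an enone or enal, giving a dienol.

The drawn structures say which bonds change. The H1-C1 bond breaks and the H1-O6 bond forms. C1-C8 rises to a double bond and C2-C7 rises to a double bond, while C8-C2 drops to a single bond and C7-O6 drops to a single bond.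

How high should the climb to the saddle point be? The forecaster reasoned that a hydrogen leaving a saturated carbon must stretch far, and that this stretch would be costly. It reasoned that the difluoromethyl group on C8 would withdraw electron density and push the barrier up. The methyl group on C7 was thought to stabilise the carbonyl side mildly.

And where should the step end? The forecaster argued that turning a ketone into an enol should cost energy because the carbon-oxygen double bond would be worth more than the carbon-carbon double bond gained. Conjugation in the dienol was expected to recover part of that cost, but the forecaster still judged the step to stay uphill.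

For the numbers that follow, energies are given in electronic energy at ωB97M-V/def2-TZVP//B3LYP-D3(BJ)/def2-SVP in the gas phase and a barrier is counted from the reactant at its lowest located minimum, unless something else is named. The calculation finds a barrier of 31.8 kcal/mol at ωB97M-V/def2-TZVP//B3LYP-D3(BJ)/def2-SVP in the gas phase, in electronic energy, above the reactant at its lowest located minimum.

The blind forecast of 40.0 kcal/mol for the barrier in electronic energy above the reactant at its lowest located minimum at ωB97M-V/def2-TZVP//B3LYP-D3(BJ)/def2-SVP in the gas phase came out 8.2 kcal/mol too high.

What does the same saddle point look like in the other kinds of energy? The next kind brings a barrier of 29.1 kcal/mol at ωB97M-V/def2-TZVP//B3LYP-D3(BJ)/def2-SVP in the gas phase, in electronic energy with zero-point energy, above the reactant at its lowest located minimum. Then comes a barrier of 28.4 kcal/mol at ωB97M-V/def2-TZVP//B3LYP-D3(BJ)/def2-SVP in the gas phase, in enthalpy, above the reactant at its lowest located minimum.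

The free energy of activation is the free energy of the saddle point minus that of the reactant. For this step it comes to a barrier of 29.9 kcal/mol at ωB97M-V/def2-TZVP//B3LYP-D3(BJ)/def2-SVP in the gas phase, in free energy (harmonic, 1 atm), above the reactant at its lowest located minimum. A different treatment of the low modes brings a barrier of 29.8 kcal/mol at ωB97M-V/def2-TZVP//B3LYP-D3(BJ)/def2-SVP in the gas phase, in free energy (low modes after Grimme, 1 atm), above the reactant at its lowest located minimum. With the other standard state, the calculation has a barrier of 29.9 kcal/mol at ωB97M-V/def2-TZVP//B3LYP-D3(BJ)/def2-SVP in the gas phase, in free energy (harmonic, 1 M), above the reactant at its lowest located minimum and a barrier of 29.8 kcal/mol at ωB97M-V/def2-TZVP//B3LYP-D3(BJ)/def2-SVP in the gas phase, in free energy (low modes after Grimme, 1 M), above the reactant at its lowest located minimum.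

Where does the step lead? The path ends with a 9.3 kcal/mol reaction energy at ωB97M-V/def2-TZVP//B3LYP-D3(BJ)/def2-SVP in the gas phase, in electronic energy, between the minima at the two ends of the path. The geometry level has a 10.4 kcal/mol reaction energy at B3LYP-D3(BJ)/def2-SVP in the gas phase, in electronic energy, between the minima at the two ends of the path. The step also has a 9.8 kcal/mol reaction energy at ωB97M-V/def2-TZVP//B3LYP-D3(BJ)/def2-SVP in the gas phase, in electronic energy, between the reactant and the product, each at its lowest located minimum.

The blind forecast of 12.0 kcal/mol for the reaction energy in electronic energy between the reactant and the product, each at its lowest located minimum at ωB97M-V/def2-TZVP//B3LYP-D3(BJ)/def2-SVP in the gas phase came out 2.2 kcal/mol too high.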